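`CC(C)/[C:1](C)=[S+:5]/[O-:7].FC(F)(F)[C:8]#[CH:6]`

The ring to watch has five atoms: C1, S5 and O7 come from the sulfine, C6 and C8 from the alkyne. Here is the step as drawn: `CC(C)/[C:1](C)=[S+:5]/[O-:7].FC(F)(F)[C:8]#[CH:6]>>CC(C)[C@:1]1(C)[S:5][O:7][CH:6]=[C:8]1C(F)(F)F`. The step drawn here, read from left to right, is a 1,3-dipolar cycloaddition of a sulfine (a thiocarbonyl oxide) to an alkyne.

Take the left side of the drawing. C1 carries a methyl group and an isopropyl group and is double-bonded to S5, which bears a formal positive charge. O7 is bonded to S5 and bears a formal negative charge. In the alkyne, C8 carries the trifluoromethyl group and C6 carries the one hydrogen.

Now the right side. C1 is bonded to C8, O7 is bonded to C6, and S5 stands between C1 and O7. Two bonds form, C1-C8 and O7-C6. C1-S5 drops to a single bond. C8-C6 is drawn as a triple bond on the left and as a double bond on the right. S5-O7 is drawn as a single bond on both sides, and the formal charges on S5 and O7 are gone on the right. The trifluoromethyl group stays on C8, so the alkyne carbon that bears it is the one bonded to C1. C1 is drawn as a stereocentre in the ring.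

Anyone planning this reaction has three things to ask. How high is the barrier? Where along the path does the transition state lie? And do C1-C8 and O7-C6 change together or one after the other?

Two conventions apply from here on. Energies are given in electronic energy at B3LYP-D3(BJ)/def2-SVP in the gas phase, unless something else is named, and a barrier is counted from the complex of the two partners. Bond orders are Wiberg bond orders in the IAO basis.

Now to the path, starting from the reactant end. The things to look at are the two pairs of atoms that are bonded on the right of the drawing, C1 with C8 and O7 with C6. 3% into the stretch of the path in which the bonds change, the electronic energy at B3LYP-D3(BJ)/def2-SVP in the gas phase stands at 9.5 kcal/mol above the complex of the two partners; C1-C8 is 2.77 Å long (bond order 0.05), O7-C6 is 2.39 Å long (0.09).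

Next comes the top of the climb, the saddle point between the two ends. For this climb the path has a barrier of 17.8 kcal/mol in electronic energy above the complex of the two partners at B3LYP-D3(BJ)/def2-SVP in the gas phase. Beside it stands a barrier of 25.0 kcal/mol in electronic energy above the complex of the two partners at ωB97M-V/def2-TZVP//B3LYP-D3(BJ)/def2-SVP in the gas phase.

Where on the path does that saddle point stand? The transition state lies at 37% of the stretch of the path in which the bonds change. Judged by how far the bond changes have come, the transition state is early.

Now the two new bonds, each on its own. C1-C8 is half changed at 54% of the stretch of the path in which the bonds change, and O7-C6 is half changed at 48% of that stretch.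

Does the profile break into stages on the way? The path has a single stage.

On the other side of the saddle point, look again at the same two pairs of atoms, with the bond orders beside the distances. 73% into the stretch of the path in which the bonds change, the electronic energy at B3LYP-D3(BJ)/def2-SVP in the gas phase stands at 11.2 kcal/mol below the complex of the two partners; C1-C8 is 2.04 Å long (bond order 0.74), O7-C6 is 1.48 Å long (0.97). The point at 73% of that stretch is not the path's end: its energy stands 48.4 kcal/mol above the minimum at the product end of the path. The calculation gives a reaction energy of -59.6 kcal/mol in electronic energy between the minima at the two ends of the path at B3LYP-D3(BJ)/def2-SVP in the gas phase. A basis as small as def2-SVP describes oxidised sulfur poorly. With the geometries unchanged, a better level, ωB97M-V/def2-TZVP, gives this step a reaction energy of -50.6 kcal/mol.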